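The reaction starts from two separate molecules, with every drawn bond still in place. As drawn, the step reads `[CH:7]#[N+:5][CH2-:6].COC(=O)OC[C:2]#[CH:8]>>COC(=O)OC[C:2]1=[CH:8][CH2:6][N:5]=[CH:7]1`. The step drawn here, read from left to right, is a 1,3-dipolar cycloaddition of a nitrile ylide to an alkyne.

In the nitrile ylide, C7 carries one hydrogen and is joined by a triple bond to the positively charged N5. N5 is also bonded to C6, a methylene carbon with a formal negative charge. C7 and C6 are thus the two carbon ends of this molecule, with N5 between them. In the alkyne, C2 and C8 share a triple bond. C8 is the terminal carbon and bears a hydrogen, whereas C2 bears a methylene group that is linked through oxygen to the methyl carbonate group.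

Two bonds form: C7-C2 and C6-C8. Each joins an end of the nitrile ylide to an end of the alkyne. The product contains a five-membered ring. The atoms of that ring are C2, C8, C6, N5 and C7, and the methyl carbonate side chain stays on C2. This pairing places C7 beside the substituted carbon C2, and C6 beside C8, which keeps its hydrogen. C2-C8 drops to a double bond, and the ring also holds a carbon-nitrogen double bond. The drawn product carries no formal charges.

The drawings leave open what happens between these structures. For the path, energies are given in electronic energy at B3LYP-D3(BJ)/def2-SVP in the gas phase, unless something else is named, and a barrier is counted from the complex of the two partners. Bond orders are Wiberg bond orders in the IAO basis. The path runs in one stage.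

Where does the transition state lie? The transition state comes at 25% of the stretch of the path in which the bonds change. Judged by how far the bond changes have come at the transition state, 19% on average (under 40% early, over 60% late), the transition state is early; the per cent of the stretch says where it lies on the way, which is another measure.

What do C7-C2 and C6-C8 look like at that point? 25% into the stretch of the path in which the bonds change, the electronic energy at B3LYP-D3(BJ)/def2-SVP in the gas phase stands at 7.7 kcal/mol above the complex of the two partners; C7-C2 is 2.47 Å long (bond order 0.20), C6-C8 is 2.42 Å long (0.23).

How high is the barrier? The calculation gives a barrier of 7.7 kcal/mol in electronic energy above the complex of the two partners at B3LYP-D3(BJ)/def2-SVP in the gas phase. Beside it stands a barrier of 9.2 kcal/mol in electronic energy above the complex of the two partners at ωB97M-V/def2-TZVP//B3LYP-D3(BJ)/def2-SVP in the gas phase.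

The atoms to look at are again C7 and C2, and C6 and C8. 97% into the stretch of the path in which the bonds change, the electronic energy at B3LYP-D3(BJ)/def2-SVP in the gas phase stands at 73.3 kcal/mol below the complex of the two partners; C7-C2 is 1.63 Å long (bond order 0.99), C6-C8 is 1.60 Å long (0.99). At 97% of that stretch the path is not yet at its end: the energy there lies 17.0 kcal/mol above the minimum at the product end of the path. The step has a -90.3 kcal/mol reaction energy in electronic energy between the minima at the two ends of the path at B3LYP-D3(BJ)/def2-SVP in the gas phase.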